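`[CH2:2]=[N+:5]=[N-:7].CS(=O)(=O)/[CH:1]=[CH:4]/C`

Five atoms make up the ring in which the bonds change: C1 and C4 of the alkene, and C2, N5 and N7 of the three-atom partner. The latter is `[CH2:2]=[N+:5]=[N-:7]`, a chain in which the methylene carbon C2 is joined to N5 and N5 to the terminal N7. The alkene is `CS(=O)(=O)/[CH:1]=[CH:4]/C`; C1 carries the methylsulfonyl group and C4 a methyl group. The product `CS(=O)(=O)[C@@H:1]1[CH2:2][N:5]=[N:7][C@H:4]1C` is a five-membered ring holding two adjacent nitrogen atoms. Comparison of the drawn structures names the events. C2-C1 forms and N7-C4 forms, and these two new bonds close the ring. C2-N5 drops to a single bond, and C1-C4 drops to a single bond as well. The nitrogen-nitrogen link is drawn double on both sides of the equation.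

The structures leave several questions open. How long are the two new contacts at successive points of the path, and what does each point cost in energy? Where on the path does the transition state lie? Does the ring close in a single event or with a pause between the two bonds? How far has each new bond come at the saddle point?

Two conventions are needed for the walk along the path. For the bonding, bond orders are Wiberg bond orders in the IAO basis and charges are IAO charges. For the energies, energies are given in electronic energy at B3LYP-D3(BJ)/def2-SVP in the gas phase, unless something else is named, and a barrier is counted from the complex of the two partners.

The quantities to watch on the climb are the two distances across the gap between the partners, from the methylene carbon to the sulfonyl-bearing carbon and from the terminal nitrogen to the methyl-bearing carbon. In the computed path, 26% into the stretch of the path in which the bonds change, the electronic energy at B3LYP-D3(BJ)/def2-SVP in the gas phase stands at 10.6 kcal/mol above the complex of the two partners; C2-C1 is 2.48 Å long (bond order 0.15), N7-C4 is 2.40 Å long (0.15).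

The next thing to locate is the top of the profile. According to the calculation, the transition state lies at 45% of the stretch of the path in which the bonds change. The saddle point corresponds to a barrier of 14.0 kcal/mol in electronic energy above the complex of the two partners at B3LYP-D3(BJ)/def2-SVP in the gas phase. A single-point energy on the same geometry yields a barrier of 15.7 kcal/mol in electronic energy above the complex of the two partners at ωB97M-V/def2-TZVP//B3LYP-D3(BJ)/def2-SVP in the gas phase. On its position, judged by how far the bond changes have come, the transition state is early.

The two new bonds can be compared at this geometry: C2-C1 and N7-C4 are about equally far along at the transition state. As for the course of the profile, the path runs in one stage.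

Beyond the top, each new bond has a midpoint of its own. For the carbon-carbon bond, C2-C1 reaches half of its change at 54% of the stretch of the path in which the bonds change. For the nitrogen-carbon bond, N7-C4 reaches half of its change at 57% of that stretch.

What remains is the product end, where the same two distances are to be read against the closed ring of the drawn product. There, 98% into the stretch of the path in which the bonds change, the electronic energy at B3LYP-D3(BJ)/def2-SVP in the gas phase stands at 19.9 kcal/mol below the complex of the two partners; C2-C1 is 1.60 Å long (bond order 0.95), N7-C4 is 1.64 Å long (0.89).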